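`C[Si](C)(C)[CH:4]=[C:7]=O.CC(C)[CH:3]=[O:9]`

As drawn, a trimethylsilyl group sits on C4 of the ketene `C[Si](C)(C)[CH:4]=[C:7]=O`, and an isopropyl group sits on C3 of the aldehyde `CC(C)[CH:3]=[O:9]`. The product as drawn is `CC(C)[C@H:3]1[C@H:4]([Si](C)(C)C)[C:7](=O)[O:9]1`. As drawn, from left to right, this step is a [2+2] cycloaddition of a ketene with a carbonyl compound to a beta-lactone.

The ketene is a chain of three heavy atoms, C4, C7 and a terminal oxygen, with a double bond on each side of C7. C4 carries the silicon of the trimethylsilyl group and one hydrogen. C7 carries no hydrogen and no substituent: its only neighbours are C4 and the terminal oxygen. In the aldehyde, C3 and O9 are joined by a double bond. C3 also carries one hydrogen and the middle carbon of the isopropyl group, which bears two methyl groups and a hydrogen. O9 is bonded to C3 alone. Neither reactant has a ring or a formal charge.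

Four bonds change between the labelled atoms. C4-C3 forms, joining the silicon-bearing ketene carbon to the aldehyde carbon. C7-O9 forms, joining the middle atom of the ketene chain to the aldehyde oxygen. C4-C7 drops to a single bond, and C3-O9 drops to a single bond.

New in the product is a four-membered ring of three carbons and one oxygen. C7 keeps its terminal oxygen as a carbonyl group on that ring. C3 and C4 are now stereocentres, each still with its hydrogen and its group, and the drawn product has a defined configuration at both.

Barriers from the separated molecules, in electronic energy, in the gas phase, on geometries optimised at B3LYP-D3(BJ)/def2-SVP. At B3LYP/def2-SVP this step's barrier is 32.2 kcal/mol, at B3LYP-D3(BJ)/def2-SVP 25.9 kcal/mol: a move by -6.3 kcal/mol. The 357 steps of its class computed alike show -5.8 kcal/mol in the median for that change, eight of ten between -7.6 kcal/mol and -4.4 kcal/mol: this step lies inside that span. Add the class's median to a barrier at B3LYP/def2-SVP: in eight of ten or more of these steps the sum lay within 1.8 kcal/mol of the barrier at B3LYP-D3(BJ)/def2-SVP; on a next step of the class allow for as much. This step's own sum, 26.4 kcal/mol, misses its barrier at B3LYP-D3(BJ)/def2-SVP by 0.5 kcal/mol: within the allowance.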